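What does a forecaster have on first seeing the structures? Only the drawn reaction, `C[S:5]Cc1cccc(F)c1.C=C[CH2:2][Cl:7]>>C=C[CH2:2][S@+:5](C)Cc1cccc(F)c1.[Cl-:7]`. As drawn, from left to right, this step is a bimolecular alkylation of a sulfide by an alkyl halide to a sulfonium salt. Partner A is `C[S:5]Cc1cccc(F)c1`, which bears S5, and partner B is `C=C[CH2:2][Cl:7]`, which bears C2 and Cl7.

The forecaster pictured S5 attacking C2 from the side opposite Cl7. It reasoned that C2-Cl7 would break in concert with the new S5-C2 bond. The forecaster reasoned that the vinyl group next to C2 would spread the partial positive charge at that carbon. The forecaster judged the sulfur a soft partner well matched to carbon. It judged chloride a fair leaving group. The barrier from the complex should rest on these judgements. The forecaster also reasoned that the surrounding medium would ease the separating charges and that the step should still be uphill. At the transition state, both partial bonds should be stretched beyond their normal lengths. S5-C2 and C2-Cl7 were expected to stand at roughly equal stretched distances. The forecaster assumed an endothermic step ending in a separated ion pair, so it concluded that the transition state should be late. That should leave C2-Cl7 more broken than S5-C2 formed.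

A sceptic now asks what has to be known, one item at a time. What must be settled before any stretch can be judged? The scale comes from the two ends of the path. The calculation has a C2-Cl7 distance of 1.85 Å at the reactant end of the path, and the sulfonium product has an S5-C2 distance of 1.85 Å at the product end of the path.

What happens to the forming bond at the top of the path? The optimised structure has an S5-C2 distance of 2.63 Å at the transition state. The forecast of 2.40 Å for S5-C2 came out 0.23 Å too short.

And what of the breaking bond at that same point? Here the structure has a C2-Cl7 distance of 2.48 Å. The forecast of 2.40 Å for C2-Cl7 came out 0.08 Å too short, which counts as a hit.

Distances leave one question open, and it needs a measure of its own. Charges are IAO charges and bond orders are Wiberg bond orders in the IAO basis. With that measure the computed structure has S5-C2 with a bond order of 0.29 at the transition state and C2-Cl7 with a bond order of 0.35. S5-C2 has covered 31% of the way to its product bond order, and C2-Cl7 has covered 63% of the way to its product bond order. The two forming and breaking bonds have made 47% of their change in bond order on average. The blind forecast that the transition state would be late does not hold: the transition state is central. C2-Cl7 is further along than S5-C2 at the transition state. The path has a single stage.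

Where has the electron density gone by then? A charge needs a reference, and each atom here gets two values. Cl7 carries -0.19 e on Cl7 at the reactant end of the path and -0.69 e on Cl7 at the transition state. S5 carries 0.04 e on S5 at the reactant end of the path and 0.25 e on S5 at the transition state. For the whole molecules, partner A has given up 0.27 e of charge at the transition state, and partner B has taken up 0.27 e of charge at the transition state.

Only now does energy enter, and its terms have to be fixed. Unless something else is named, an energy here is an electronic energy at B3LYP-D3(BJ)/ma-def2-SVP (with p functions on hydrogen) in a conductor-like polarizable continuum model of acetonitrile, and a barrier is counted from the complex of the two partners; the geometries were optimised in that medium too. What separates the two ends of the path? The calculation gives the step a reaction energy of -9.1 kcal/mol in electronic energy between the minima at the two ends of the path at B3LYP-D3(BJ)/ma-def2-SVP (with p functions on hydrogen) in a conductor-like polarizable continuum model of acetonitrile.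

What does it cost each partner to reach the shape of the top? Partner A needs 0.2 kcal/mol of electronic energy to distort partner A into its transition-state shape at B3LYP-D3(BJ)/ma-def2-SVP (with p functions on hydrogen) in a conductor-like polarizable continuum model of acetonitrile. Partner B needs 17.8 kcal/mol of electronic energy to distort partner B into its transition-state shape at B3LYP-D3(BJ)/ma-def2-SVP (with p functions on hydrogen) in a conductor-like polarizable continuum model of acetonitrile. What do the two partners get back from each other? Against those costs stands an electronic interaction energy of -10.5 kcal/mol between the two distorted partners at the transition state at B3LYP-D3(BJ)/ma-def2-SVP (with p functions on hydrogen) in a conductor-like polarizable continuum model of acetonitrile.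

One quantity remains: how high is the climb? The computed answer is an 11.1 kcal/mol barrier in electronic energy above the complex of the two partners at B3LYP-D3(BJ)/ma-def2-SVP (with p functions on hydrogen) in a conductor-like polarizable continuum model of acetonitrile. The blind forecast of 22.0 kcal/mol for the barrier in electronic energy above the complex of the two partners at B3LYP-D3(BJ)/ma-def2-SVP (with p functions on hydrogen) in a conductor-like polarizable continuum model of acetonitrile came out 10.9 kcal/mol too high. B3LYP-D3(BJ)/ma-def2-SVP puts this step's barrier too low: on the same geometries ωB97M-V/def2-TZVP gives 21.5 kcal/mol.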